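A: Reading `c1(C[C@H]2O[C@H]3[C@H](OC(=O)C3)[C@H]2OC(/[CH:7]=[CH:9]/c2ccccc2)=O)ccccc1.[cH:1]1[cH:5][cH:4][cH:3]o1>>c1cc(ccc1)C[C@@H]1[C@H](OC(=O)[C@H:7]2[C@H:3]3O[C@@H:1]([C@@H:9]2c2ccccc2)[CH:5]=[CH:4]3)[C@@H]2[C@@H](CC(=O)O2)O1`, the bonds to make are C9-C1 and C7-C3, and no two bonded atoms come apart.

B: And the bonds around those four carbons?

A: C7-C9 turns into a single bond. C1-C5 and C4-C3 drop to single bonds, and C5-C4 turns into a double bond.

The drawing shows a Diels-Alder reaction.

B: What sits on the reacting atoms?

A: In the substrate, C7 carries the ester carbonyl group and C9 carries the phenyl ring. The ester oxygen ties this alkene to a fused bicyclic lactone bearing a benzyl group, and that part holds no reacting atom. In the furan, C1 and C3 are the two carbons bonded to the ring oxygen, and each bears one hydrogen. In the product that oxygen bridges C1 and C3.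

B: In the reactants, C9 and C1 lie in separate molecules, and so do C7 and C3. One substrate carbon has a carbonyl neighbour, the other a phenyl neighbour. Do the two contacts have equal lengths at the saddle point, or is one of them shorter?

A: C7-C3 in the transition structure, 2.14 Å, is longer than C9-C1, 2.06 Å. Set beside those stand C9-C1 measuring 1.57 Å in the path's last minimum and C7-C3 measuring 1.57 Å at the path's product end.

B: Lengths are one measure. What do the bond orders say about the new contacts?

A: For these numbers, GFN2-xTB supplied charges and Wiberg bond orders. The saddle point has a C9-C1 bond order of 0.40 in the transition state and a C7-C3 bond order of 0.35.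

B: And the bonds among the old carbons?

A: On the substrate side, the saddle point has a C7-C9 bond order of 1.38. On the furan side, it has a C1-C5 bond order of 1.28, a C5-C4 bond order of 1.57 and a C4-C3 bond order of 1.30.

B: Which partner gives electrons?

A: The furan has given up electron density at the transition state, and the substrate has taken up electron density at the transition state.

B: What is the barrier?

A: The neural network potential OrbMol v2 provided both energies and geometries. The potential imitates ωB97M-V/def2-TZVPD. A small network trained on similar steps at the potential's target DFT level corrected geometries and energies alike. Here, gas-phase electronic energy is meant, measured from the complex of the two partners. The calculation puts this step at a 24.4 kcal/mol barrier. The start is one located arrangement of the partners, in one conformer, which need not be the lowest.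

B: And where does the step finish in energy?

A: Next comes a -4.6 kcal/mol reaction energy between the two end minima. The carbonyl group on the alkene lies away from the diene (exo), and the other approach is not told here.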